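On seeing `O=[CH:9][O:4][C:1]#[N:3]` beside `O=[CH:9][N:3]=[C:1]=[O:4]`, the forecaster thought of an acyl shift, in which the formyl carbon C9 would leave the oxygen end of the cyanate for its nitrogen end. As drawn, C9-O4 breaks and C9-N3 forms. The triple bond to N3 is drawn as a double bond in the product, and the single bond from O4 to the central carbon C1 is drawn as a double bond there. The reacting atoms C9, O4, C1 and N3 make up a ring of four atoms at the transition state.

The forecaster reasoned that the carbonyl group on C9 would make the migration feasible. It pictured the lone pair on N3 adding to the carbonyl carbon, so that the motion would look like an intramolecular addition and elimination at an acyl centre. O4 was expected to depart as part of a cyanate-like leaving group. The forecaster argued that this help should reduce the cost of the shift, but that the four-membered arrangement would align the orbitals poorly and keep the barrier from being small. The forecaster judged the product to be the more stable isomer, since its carbon-oxygen double bond should outweigh the carbon-oxygen single bond of the cyanate. From that it inferred a transition state on the reactant side. The old bond to oxygen was expected to be stretched only in part, and the new bond to nitrogen was expected to be still long. The forecaster concluded that the saddle point would keep more of the old bond than it had made of the new one, and that it would therefore be early.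

The geometry comes first. In the optimised reactant minimum the bond that must break is found as C9-O4 at 1.40 Å at the reactant end of the path. The saddle point, which carries a single imaginary frequency of 471i cm-1, has C9-O4 at 2.02 Å at the transition state. For this breaking bond, the forecast of 1.72 Å for C9-O4 was 0.30 Å too short. The contact from the formyl carbon to nitrogen appears in the same structure as C9-N3 at 2.31 Å, to be set against C9-N3 at 1.40 Å at the product end of the path. The blind forecast of 1.95 Å for C9-N3 at the transition state was 0.36 Å too short.

The height of the saddle point is the next question, and it needs a convention: energies are given in electronic energy at ωB97M-V/def2-TZVP//B3LYP-D3(BJ)/def2-SVP in the gas phase, unless something else is named, and a barrier is counted from the minimum at the reactant end of the path. The calculation gives a reaction energy of -26.0 kcal/mol in electronic energy between the minima at the two ends of the path at ωB97M-V/def2-TZVP//B3LYP-D3(BJ)/def2-SVP in the gas phase. Two other functionals are applied to the same geometries, and the first yields a barrier of 40.6 kcal/mol in electronic energy above the minimum at the reactant end of the path at B3LYP-D3(BJ)/def2-SVP in the gas phase. The second returns a barrier of 40.5 kcal/mol in electronic energy above the minimum at the reactant end of the path at M06-2X/def2-TZVP//B3LYP-D3(BJ)/def2-SVP in the gas phase. The reference method arrives at a barrier of 38.4 kcal/mol in electronic energy above the minimum at the reactant end of the path at ωB97M-V/def2-TZVP//B3LYP-D3(BJ)/def2-SVP in the gas phase. On the energy scale, the blind forecast of 30.0 kcal/mol for the barrier in electronic energy above the minimum at the reactant end of the path at ωB97M-V/def2-TZVP//B3LYP-D3(BJ)/def2-SVP in the gas phase was 8.4 kcal/mol too low.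

What remains is how far the two bonds have come at the saddle point. Throughout, the charges are IAO charges and the bond orders are of Wiberg's kind, in the IAO basis, at B3LYP-D3(BJ)/def2-SVP. The analysis assigns a C9-O4 bond order of 0.26 at the transition state and a C9-N3 bond order of 0.18. In terms of progress, C9-O4 has covered 74% of the way to its product bond order, whereas C9-N3 has covered 14% of the way to its product bond order. The mean of the two settles the position along the path: on average the two forming and breaking bonds stand at 44% of their change in bond order. As to where the saddle point lies, the blind forecast that the transition state would be early does not hold: the transition state is central.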